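Three groups sit at the reacting atoms in `Br[C:2]#[N+:7][O-:9].COC(=O)[C:8]#[C:3]C(F)(F)F>>COC(=O)[c:8]1[o:9][n:7][c:2](Br)[c:3]1C(F)(F)F`: a bromine on C2, a trifluoromethyl group on C3, and a methyl ester on C8, attached through its carbonyl carbon. The step drawn here, read from left to right, is a 1,3-dipolar cycloaddition of a nitrile oxide to an alkyne. On the left stand two small molecules. The first, `[O-:9][N+:7]#[C:2]Br`, is a bromo nitrile oxide: C2 carries the bromine and is triple-bonded to N7, and N7 carries a formal plus charge and is bonded to O9, which carries a formal minus charge. The second, `COC(=O)[C:8]#[C:3]C(F)(F)F`, is an alkyne whose triple bond joins C3 and C8, each end bearing its group. On the right stands one molecule, `COC(=O)[c:8]1[o:9][n:7][c:2](Br)[c:3]1C(F)(F)F`, an isoxazole whose ring runs O9, N7, C2, C3, C8 and back to O9. Two bonds are new: C2-C3 forms between the nitrile oxide carbon and the alkyne carbon bearing the trifluoromethyl group, and O9-C8 forms between the oxide oxygen and the alkyne carbon bearing the ester. The two triple bonds of the left side are triple no longer, and each now stands as a ring bond. The formal charges on N7 and O9 are gone as well. Each reaction energy is taken between the separate, relaxed molecules of the two sides; electronic energies in the gas phase are used throughout; one set of geometries, optimised at B3LYP-D3(BJ)/def2-SVP, serves both levels. At M06-2X/def2-TZVP this step's reaction energy is -89.2 kcal/mol; at ωB97M-V/def2-TZVP it is -93.9 kcal/mol: a shift of -4.7 kcal/mol. In this class, with 231 steps counted, the median shift is -4.8 kcal/mol and eight of ten fall between -5.4 kcal/mol and -3.9 kcal/mol; among those counted, this step lies inside that span. With a further step of this class in hand, the estimate of the reaction energy at ωB97M-V/def2-TZVP is the value at M06-2X/def2-TZVP less 4.8 kcal/mol, allowing 0.9 kcal/mol (how far that span reaches from its median); the margin is on the shift between the two levels alone, not on how accurate either level is. This step by the rule: -89.2 kcal/mol less 4.8 kcal/mol comes to -94.0 kcal/mol, against -93.9 kcal/mol at ωB97M-V/def2-TZVP; the two values lie 0.1 kcal/mol apart, inside the margin.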